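The forecaster saw the two structures, the bonds that change, the level, the medium and what was asked; it saw no number of the calculation. The reaction as drawn is `CCC[NH2+:5][BH3-:4].c1coc([CH:9]=[O:6])n1>>CCC[NH:5][BH2:4].c1coc([CH2:9][OH:6])n1`. As drawn, from left to right, this step is a transfer of two hydrogens from an amine borane to a carbonyl group. Partner A is `[BH3-:4][NH2+:5]CCC`, which bears H5, B4, N5 and H4, and partner B is `[O:6]=[CH:9]c1ncco1`, which bears O6 and C9.

The structures can be read directly. Partner A carries a formal positive charge on N5 and a formal negative charge on B4, and N5 also bears a propyl group. Partner B is an aldehyde. Its five-membered ring holds one oxygen and one nitrogen, and the ring carbon between these two atoms bears the aldehyde group. H5 moves from N5 to O6, and H4 moves from B4 to C9. Two bonds form, H5-O6 and H4-C9, and two break, H5-N5 and B4-H4. C9-O6 drops to a single bond. The products as drawn are `BNCCC` and `OCc1ncco1`.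

The forecaster reasoned that the ring would make C9 more electrophilic than the carbon of a simple aldehyde. It reasoned that attack of the hydride on C9 should then be easier. The forecaster expected the hydride to lead and the proton to follow. It thought that the boron hydride would be the more reactive nucleophile and that the oxygen would pull the proton only once negative charge built up on it. The forecaster concluded that H4-C9 should be fairly short at the saddle point and that H5-O6 should be the longer of the two forming bonds. It pictured a central transition state, neither reactant-like nor product-like. The forecaster judged that the barrier from the encounter complex would include the cost of organising the cyclic arrangement. It expected the ring to lower that barrier relative to a plain aryl aldehyde.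

Geometry comes next. Around H4, the computed path opens with B4-H4 at 1.23 Å at the reactant end of the path, and the saddle point holds B4-H4 at 1.40 Å at the transition state. The carbon end of this transfer shows H4-C9 at 1.11 Å at the product end of the path and H4-C9 at 1.36 Å at the transition state. The forecast of 1.45 Å for H4-C9 is 0.09 Å longer than the calculated value and counts as a hit. Around H5, the path opens with H5-N5 at 1.03 Å at the reactant end of the path, and the saddle point holds H5-N5 at 1.15 Å at the transition state. The oxygen end of this transfer shows H5-O6 at 0.97 Å at the product end of the path and H5-O6 at 1.37 Å at the transition state. The forecast of 1.55 Å for H5-O6 is 0.18 Å longer than the calculated value.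

Bond orders give a second view of the same structure. Charges are IAO charges and bond orders are Wiberg bond orders in the IAO basis, at B3LYP-D3(BJ)/def2-SVP. The bond order of H5-O6 at the transition state, 0.29, is smaller than that of H4-C9, 0.45, and the bond order of B4-H4 at the transition state, 0.46, is smaller than that of H5-N5, 0.60. Among the bonds between heavy atoms, the calculation has C9-O6 with a bond order of 1.36 at the transition state and B4-N5 with a bond order of 0.93. For the two bonds that form, H4-C9 has made 50% of its change in bond order and H5-O6 has made 32% of its change in bond order. For the two that break, B4-H4 has made 53% of its change in bond order and H5-N5 has made 30% of its change in bond order. The four forming and breaking bonds have made 41% of their change in bond order on average, with a synchronicity of 0.84 at the transition state. The blind forecast that the transition state would be central holds: the saddle point is central. The path has a single stage. As for the charge of each partner, partner A has given up 0.32 e of charge at the transition state, and partner B has taken up 0.32 e of charge at the transition state.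

Energies remain. The setting, unless another is named: free energy (low modes after Grimme, 1 M), ωB97M-V/def2-TZVP//B3LYP-D3(BJ)/def2-SVP, the gas phase, with a barrier measured from the complex of the two partners. Reshaping the partners has its price: the electronic distortion energy of partner B at B3LYP-D3(BJ)/def2-SVP in the gas phase, 16.7 kcal/mol, is smaller than that of partner A, 22.4 kcal/mol. Against this distortion stands an electronic interaction energy of -41.6 kcal/mol between the two distorted partners at the transition state at B3LYP-D3(BJ)/def2-SVP in the gas phase. Between the two ends of the reaction lies a -18.4 kcal/mol reaction energy at ωB97M-V/def2-TZVP//B3LYP-D3(BJ)/def2-SVP in the gas phase, in free energy (low modes after Grimme, 1 M), between the minima at the two ends of the path. The climb to the saddle point comes out as a barrier of 13.6 kcal/mol at ωB97M-V/def2-TZVP//B3LYP-D3(BJ)/def2-SVP in the gas phase, in free energy (low modes after Grimme, 1 M), above the complex of the two partners. The blind forecast of 21.0 kcal/mol for the barrier in free energy (low modes after Grimme, 1 M) above the complex of the two partners at ωB97M-V/def2-TZVP//B3LYP-D3(BJ)/def2-SVP in the gas phase lies 7.4 kcal/mol over the calculated value.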